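Start with the groups on the reacting atoms, read straight off the drawing: `Fc1c(F)c(F)c(S[C:2]([O:4][CH2:3][CH:1]=[CH2:8])=[S:6])c(F)c1F>>Fc1c(F)c(F)c(S[C:2](=[O:4])[S:6][CH2:8][CH:1]=[CH2:3])c(F)c1F`. As drawn, from left to right, this step is a concerted [3,3] rearrangement of an O-allylic thiono compound to the S-allylic thiolo compound. What sits on C2? You find three neighbours there: S6 by a double bond, O4 by a single bond, and a further sulfur atom, which carries a pentafluorophenyl group, a six-membered carbon ring with five fluorine atoms on it. And what sits on O4? That oxygen carries C3, a methylene carbon. C3 is joined to C1, a carbon with one hydrogen, and C1 is double-bonded to C8, a terminal methylene carbon. You have an allyl group on oxygen, then. Now follow the chain from S6 through C2, O4, C3 and C1 to C8, and note that its two ends share no bond in the reactant. Which bonds change? S6-C8 forms and O4-C3 breaks. C2-O4 rises to a double bond and S6-C2 drops to a single bond. C3-C1 rises to a double bond and C1-C8 drops to a single bond. What shape do the reacting atoms take at the saddle point? They form a ring of six atoms, and that ring is a chair. And what does the product bear? C2 now holds O4 as a carbonyl oxygen, with two sulfur atoms beside it, S6 carries the allyl group through C8, and C3 has become the terminal methylene carbon. On geometries from B3LYP-D3(BJ)/def2-SVP throughout: electronic energies in the gas phase, with barriers from the reactant at its lowest located minimum. 22.7 kcal/mol at B3LYP-D3(BJ)/def2-SVP, 21.5 kcal/mol at B3LYP-D3(BJ)/def2-TZVP: this step's barrier moves by -1.2 kcal/mol between the two. Over 201 steps of the class, computed alike, that change has a median of -1.4 kcal/mol; its middle eight tenths run from -2.1 kcal/mol to -0.8 kcal/mol: this step lies inside that span. What carries over to a next step computed alike is the barrier at B3LYP-D3(BJ)/def2-SVP plus the class's median, with an allowance of 0.7 kcal/mol, as an estimate of the barrier at B3LYP-D3(BJ)/def2-TZVP: it held in eight of ten or more of these steps. This step's own two misses: 1.2 kcal/mol with nothing added, 0.2 kcal/mol with the median added (21.3 kcal/mol against 21.5 kcal/mol); the second is within the allowance. This step is not among the 201 steps counted.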